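`C=CC[N+:2](=[CH2:9])[O-:3].O=C[CH:5]=[CH2:4]`

On the left of the step, an allyl group sits on N2 of the nitrone `C=CC[N+:2](=[CH2:9])[O-:3]`; N2 carries a formal positive charge, its neighbour O3 a formal negative charge, and C9 is a methylene end doubly bonded to N2. The second molecule, `O=C[CH:5]=[CH2:4]`, is an alkene with a formyl group and one hydrogen on C5 and a methylene end at C4. The right side holds one molecule, `C=CC[N:2]1[CH2:9][C@@H:5](C=O)[CH2:4][O:3]1`. The step drawn here, read from left to right, is a 1,3-dipolar cycloaddition of a nitrone to an alkene. Two bonds form: C9-C5 joins the methylene end of the nitrone to the formyl-bearing carbon of the alkene, and O3-C4 joins the nitrone oxygen to the methylene end of the alkene. C9-N2 drops to a single bond. C5-C4 drops to a single bond. The product ring has five atoms, running N2, C9, C5, C4, O3 and back to N2. The formal charges on N2 and O3 are gone in the product, which is drawn neutral at every atom. C5 is a ring carbon bearing the formyl group and one hydrogen, and it is drawn as a stereocentre of one defined configuration. C9 and C4 are ring methylene groups. The geometries come from B3LYP-D3(BJ)/def2-SVP and stay the same at both levels; a reaction energy is the difference between the separate, relaxed molecules of the two sides; all energies are electronic energies in the gas phase. At B3LYP-D3(BJ)/def2-SVP this step's reaction energy is -29.0 kcal/mol; at B3LYP-D3(BJ)/def2-TZVP it is -21.7 kcal/mol: a shift of +7.3 kcal/mol. For this class (482 counted steps), the median shift is +7.3 kcal/mol, with eight of ten between +6.2 kcal/mol and +8.4 kcal/mol; this step, one of those counted, lies inside that span. As to a further step of the class, the class's rule gives its reaction energy at B3LYP-D3(BJ)/def2-TZVP as the one at B3LYP-D3(BJ)/def2-SVP plus 7.3 kcal/mol, allowing 1.1 kcal/mol, that span's farthest reach from its median; it is the shift's spread that the margin measures: how near either level comes to the true value is another matter. On this step -29.0 kcal/mol plus 7.3 kcal/mol gives -21.7 kcal/mol, which is the value computed at B3LYP-D3(BJ)/def2-TZVP to the tenth. B3LYP-D3(BJ)/def2-TZVP puts this step's reaction energy too high: on the same geometries ωB97M-V/def2-TZVP gives -32.5 kcal/mol.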